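`N[C:4](=O)[OH:7].CC1(C)O[CH2:3]1`

C3-C4 and H3-O7 have to form and C3-H3 and C4-O7 have to break in `N[C:4](=O)[OH:7].CC1(C)O[CH2:3]1>>CC1(C)O[CH:3]1[C:4](N)=O.[OH2:7]`: how far does the barrier of this step depend on the kind of calculation, and what carries over to a next step of its class? A carbon-carbon bond forms, a hydrogen-oxygen bond forms, a carbon-hydrogen bond breaks and a carbon-oxygen bond breaks: this pattern the step shares with the other members of its class, steps that start from two molecules, all from a public data set, all recomputed alike. For the class it counts which bonds change and which of them share an atom, nothing else in the molecules; no member has more than 10 non-hydrogen atoms. One reactant, `N[C:4](=O)[OH:7]`, is carbamic acid: C4 is a carbonyl carbon that bears an amino group, a doubly bonded oxygen and the hydroxyl oxygen O7. The other reactant, `CC1(C)[CH2:3]O1`, is an epoxide, a three-membered ring of one oxygen and two carbons. One ring carbon bears two methyl groups; the other is C3, a methylene carbon whose two hydrogens include H3. Neither molecule carries a formal charge. In the step H3 goes from C3 to O7, and C4 exchanges O7 for C3 as its partner. At the saddle point C3, H3, O7 and C4 make up a ring of four atoms. What is new in `CC1(C)O[CH:3]1[C:4](N)=O` is the carbon-carbon bond between the ring and the amide carbon: C3 now bears a carboxamide group and a single hydrogen, and C4 bears the amino group, the doubly bonded oxygen and C3. O7 leaves as water, `O`, with H3 as its second hydrogen. Gas phase, electronic energies, barriers from the separated molecules; the geometries come from B3LYP-D3(BJ)/def2-SVP. This step's barrier is 85.6 kcal/mol at M06-2X/def2-TZVP and 83.8 kcal/mol at ωB97M-V/def2-TZVP: it moves by -1.8 kcal/mol. For that change the class's median is -0.8 kcal/mol over 72 steps computed alike; eight of ten lie between -1.4 kcal/mol and -0.3 kcal/mol; this step lies under the lower end of that span. What carries over to a next step computed alike is the barrier at M06-2X/def2-TZVP plus the class's median, with an allowance of 0.6 kcal/mol, as an estimate of the barrier at ωB97M-V/def2-TZVP: of the steps counted, eight of ten or more bear that out. Left as it stands, this step's 85.6 kcal/mol at M06-2X/def2-TZVP lies 1.8 kcal/mol from its barrier at ωB97M-V/def2-TZVP; once the median is added the distance is 1.0 kcal/mol (the sum: 84.8 kcal/mol): outside the allowance. The 72 steps counted include this step.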